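In `n1c(sc2c(-c3ccccn3)cc(cc12)-c1cnc(N2[C:9](CCCC2)C)nc1)NC(NCC)=O.C([CH:3]=[CH2:7])#N>>c1(cc2nc(NC(NCC)=O)sc2c(-c2ccccn2)c1)-c1cnc(nc1)N1CCCC[C@@:9]1(C)[CH2:7][CH:3]C#N`, C9 of the substrate is a carbon drawn with three bonds: one to a methyl group, one to the nitrogen of a six-membered saturated ring, and one to a ring methylene group. That ring nitrogen also carries a pyrimidine ring, which joins the fused bicyclic core of the substrate. In the acrylonitrile, C3 carries the cyano group and one hydrogen, while C7 is the unsubstituted methylene end of the double bond. The drawing shows an attack of a carbon radical on an alkene bearing an acceptor group. C9-C7 is the new bond, and C7-C3 falls to a single bond. In the product C9 carries four groups: the methyl group, the ring nitrogen, the ring methylene group and C7. C3 is now the carbon drawn with three bonds, and it keeps the cyano group. Two questions are open for the transition state. How far apart are C9 and C7 there? How much has C7-C3 stretched? The calculation places the new bond as C9-C7 at 2.26 Å in the transition structure, beside C9-C7 at 1.56 Å at the end of the path. The double bond of the acrylonitrile appears as C7-C3 at 1.33 Å at the reactant end, C7-C3 at 1.36 Å in the transition state and C7-C3 at 1.49 Å at the product end of the path. Energy is the remaining question. For the energies, counting starts at the complex of both partners, with gas-phase electronic energy. Behind the energies and structures stands OrbMol v2, a neural network potential. How high is the barrier? This step has a barrier that comes to 2.6 kcal/mol. And where does the step finish in energy? It has a reaction energy that comes to -19.8 kcal/mol from the first minimum to the last. The start is one located arrangement of the partners, in one conformer, which need not be the lowest. The potential imitates ωB97M-V/def2-TZVPD.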